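What stands at the reacting atoms of `O=[C:5](O)[O:7][C:4]1(O)C(O)[NH:3]1>>O=[C:5](O)[NH:3]C(O)[C:4](O)=[O:7]`? C4 carries a hydroxyl group, C5 carries a hydroxyl group and a carbonyl oxygen, and N3 carries one hydrogen. A carbon-nitrogen bond forms, a carbon-nitrogen bond breaks, a carbon-oxygen bond breaks and a carbon-oxygen single bond becomes a double bond: this step and the other members of its class, steps that start from one molecule, taken from two public data sets and computed anew, share this pattern of bonds. In the steps of one class the same bonds change and the same ones share an atom; the members have at most 10 non-hydrogen atoms.

What is the reactant? It is a single molecule built on a three-membered ring of N3, C4 and a further carbon that bears a hydroxyl group. C4 is the ring carbon with two oxygens, its hydroxyl group and O7. O7 bridges C4 to C5, which makes C5 the carbon of a monoester of carbonic acid.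

Which bonds change? N3-C5 forms, joining the ring nitrogen to the carbon that O7 held. C5-O7 breaks. N3-C4 breaks, and this opens the three-membered ring. C4-O7 rises to a double bond. At the saddle point the reacting atoms N3, C5, O7 and C4 form a ring of four atoms.

What is new in the product? The product `O=[C:5](O)[NH:3]C(O)[C:4](=[O:7])O` is an open chain. C5 and N3 now form a carbamic acid, and C4 is the carbon of a carboxylic acid, attached to the hydroxyl-bearing carbon that also holds N3.

Gas phase, electronic energies, barriers from the minimum at the reactant end of the path; the geometries come from B3LYP-D3(BJ)/def2-SVP.

At B3LYP-D3(BJ)/def2-SVP this step's barrier is 37.4 kcal/mol, at ωB97M-V/def2-TZVP 35.7 kcal/mol: a move by -1.7 kcal/mol. Over 128 steps of the class, computed alike, that change has a median of +1.0 kcal/mol; its middle eight tenths run from -1.4 kcal/mol to +4.9 kcal/mol: this step lies under the lower end of that span. Here the allowance outweighs the class's median move, +1.0 kcal/mol; take the barrier at B3LYP-D3(BJ)/def2-SVP of a next step computed alike and add the median of its class; the barrier at ωB97M-V/def2-TZVP should lie within 3.9 kcal/mol of that: in the class itself that held for eight of ten or more of the steps. Two distances for this step: 1.7 kcal/mol between its barriers at B3LYP-D3(BJ)/def2-SVP and at ωB97M-V/def2-TZVP as they stand, 2.7 kcal/mol once the median is added (38.4 kcal/mol): the latter is within the allowance; for this one step adding the median widens the miss; that allowance is the span's longer side from the median: a step can lie beyond the end nearer the median and within the allowance. This step is itself among the 128 steps counted.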